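Two bonds to make and two to break in `C[OH:6].C=[N:8][N:7](C)C>>C[NH:7]C.C=[N:8][O:6]C`: N7-H6 and O6-N8 form, O6-H6 and N8-N7 break. Let us read the board slowly. In `C[OH:6]` O6 carries H6 and a methyl group. In `C=[N:8][N:7](C)C` N8 holds a double bond to a methylene carbon and a single bond to N7, and N7 carries two methyl groups. So H6 passes from O6 to N7, and O6 takes the place of N7 on N8. The double bond at N8 stands on both sides as drawn, and each methyl group stays on its atom. That leaves us with `C[NH:7]C` and `C=[N:8][O:6]C`.

We locate the saddle point and the minima on both sides at B3LYP-D3(BJ)/def2-SVP, and every other level we bring in is a single point on those geometries. At the saddle point H6, O6, N8 and N7 form a ring of four atoms. How high does that saddle point stand above the separated molecules? How far does the number differ from one level to the next? And what energy lies between the two sides of the equation?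

Barriers are counted from the separated molecules; unless something else is named they are given in electronic energy, in the gas phase, at B3LYP-D3(BJ)/def2-SVP. On those terms the calculation finds a barrier in electronic energy above the separated molecules at B3LYP-D3(BJ)/def2-SVP in the gas phase that comes to 63.6 kcal/mol. Between the two sides of the equation we have a reaction energy in electronic energy between the separate, relaxed molecules of the two sides at B3LYP-D3(BJ)/def2-SVP in the gas phase that comes to 14.5 kcal/mol.

Next on the board is B3LYP/def2-SVP, on the same geometries. Here the saddle point comes with a barrier in electronic energy above the separated molecules at B3LYP/def2-SVP//B3LYP-D3(BJ)/def2-SVP in the gas phase that comes to 68.1 kcal/mol. The two sides of the equation carry a reaction energy in electronic energy between the separate, relaxed molecules of the two sides at B3LYP/def2-SVP//B3LYP-D3(BJ)/def2-SVP in the gas phase that comes to 13.1 kcal/mol. The dispersion term gets a line of its own on the board. At B3LYP-D3(BJ)/def2-SVP, in electronic energy, the D3(BJ) dispersion term lowers the barrier, counted from the separated molecules, by 4.5 kcal/mol.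

We write M06-2X/def2-TZVP in the next column, again on the same geometries. The saddle point here comes out with a barrier in electronic energy above the separated molecules at M06-2X/def2-TZVP//B3LYP-D3(BJ)/def2-SVP in the gas phase that comes to 74.4 kcal/mol. Across the equation we note a reaction energy in electronic energy between the separate, relaxed molecules of the two sides at M06-2X/def2-TZVP//B3LYP-D3(BJ)/def2-SVP in the gas phase that comes to 14.5 kcal/mol. Going from B3LYP-D3(BJ)/def2-SVP to M06-2X/def2-TZVP//B3LYP-D3(BJ)/def2-SVP, in electronic energy in the gas phase, raises the barrier, counted from the separated molecules, by 10.8 kcal/mol.

One column remains, once more a single point on those geometries. For the saddle point we enter a barrier in electronic energy above the separated molecules at ωB97M-V/def2-TZVP//B3LYP-D3(BJ)/def2-SVP in the gas phase that comes to 71.9 kcal/mol. For the two sides we enter a reaction energy in electronic energy between the separate, relaxed molecules of the two sides at ωB97M-V/def2-TZVP//B3LYP-D3(BJ)/def2-SVP in the gas phase that comes to 13.0 kcal/mol. Going from B3LYP-D3(BJ)/def2-SVP to ωB97M-V/def2-TZVP//B3LYP-D3(BJ)/def2-SVP, in electronic energy in the gas phase, raises the barrier, counted from the separated molecules, by 8.3 kcal/mol.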